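`[CH2:4]=[O+:7][O-:3].c1csc([CH:2]=[CH2:1])c1>>c1csc([CH:2]2[CH2:4][O:7][O:3][CH2:1]2)c1`

`[CH2:4]=[O+:7][O-:3].c1ccc(C[CH:2]=[CH2:1])cc1>>c1ccc(C[CH:2]2[CH2:4][O:7][O:3][CH2:1]2)cc1`

The pair shown is made of two reactions of a single class: from left to right as drawn, a 1,3-dipolar cycloaddition of a carbonyl oxide to an alkene each time.

Both the 2-thienyl member and the benzyl member have the same carbonyl oxide on the left-hand side: the methylene carbon C4 is double-bonded to the central oxygen O7, which bears the positive charge, and O7 is single-bonded to O3, which bears the negative charge. Its partner in each case is an alkene with a terminal methylene carbon C1 double-bonded to C2. On the right-hand side each reaction has one neutral molecule, built on a five-membered ring of three carbons and two oxygens bonded to each other. Two bonds form, the same in both members: C4-C2 and O3-C1. C4-O7 drops to a single bond, and C2-C1 drops to a single bond. The one group that is changed stands on C2, an atom whose bonds change, on both sides of each reaction. In the 2-thienyl member, C2 carries a thiophene ring directly, bonded through the ring carbon next to sulfur. In the benzyl member, C2 carries a methylene carbon, and that carbon carries a benzene ring, which stands one atom away from C2.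

Which member has the lower, that is the more negative, reaction energy is said only for differences above 1.0 kcal/mol; the four numbers rest on the structures optimised at B3LYP-D3(BJ)/def2-SVP; neither the kind of energy nor the medium changes: each number is an electronic reaction energy in the gas phase; one definition serves both members: right-hand side less left-hand side, taken between the separate, relaxed molecules of the two sides.

Taken at B3LYP/def2-SVP, the reaction energy is -58.2 kcal/mol in the 2-thienyl member's case and -63.3 kcal/mol in the benzyl member's; the difference comes to 5.1 kcal/mol, and the lower value belongs to the benzyl member.

The 2-thienyl member has a reaction energy of -63.0 kcal/mol at B3LYP-D3(BJ)/def2-SVP, the benzyl member one of -67.5 kcal/mol: the benzyl member is lower in reaction energy by 4.5 kcal/mol.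

The difference, the benzyl member's reaction energy less the 2-thienyl member's, is what a formal exchange would cost or give: the benzyl member's reaction forwards together with the 2-thienyl member's backwards.

Putting B3LYP-D3(BJ)/def2-SVP in place of B3LYP/def2-SVP shifts the 2-thienyl member's reaction energy by -4.8 kcal/mol and the benzyl member's by -4.2 kcal/mol; the difference reads -5.1 kcal/mol at B3LYP/def2-SVP and -4.5 kcal/mol at B3LYP-D3(BJ)/def2-SVP and so changes by 0.6 kcal/mol.

The count for this class covers 196 pairs built from 175 reactions: 0.3 kcal/mol is the median size of a difference's change, 5.0 kcal/mol that of a reaction energy's shift; in eight pairs out of ten the change is 0.7 kcal/mol or less; for the 127 pairs that can be ranked at B3LYP/def2-SVP, the ranking at B3LYP-D3(BJ)/def2-SVP is the same in 123, reversed in none and too close to call in 4; that count includes this pair.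

If the pair is a new one of this class, estimate the difference at B3LYP-D3(BJ)/def2-SVP by the one at B3LYP/def2-SVP; eight times out of ten the two lie within 0.7 kcal/mol; of the 127 ranked pairs the ranking survives in 123; single reaction energies are shifted at least twice as much, 5.0 kcal/mol against 0.3 kcal/mol in the median; whether either level is right in itself, these counts do not say.

This pair: a change of 0.6 kcal/mol in the difference, within the 0.7 kcal/mol that covers eight pairs in ten; and the benzyl member keeps the lower reaction energy from B3LYP/def2-SVP to B3LYP-D3(BJ)/def2-SVP.

How often such an estimate holds was counted on some computed cases of the class; for further cases it may hold less often.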